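`C[CH:4]([C:6](O)=[O:3])[CH:1](O)[OH:7]`

The ring of atoms in which the bonds change has six members at the saddle point: C1, C4, C6, O3, H7 and O7.

What is drawn, and what kind of step is it? The reaction as drawn is `C[CH:4]([C:6](O)=[O:3])[CH:1](O)[OH:7]>>O[CH:1]=[O:7].C[CH:4]=[C:6](O)[OH:3]`.

A hydrogen-oxygen bond forms, a carbon-carbon bond breaks, a hydrogen-oxygen bond breaks, a carbon-carbon single bond becomes a double bond, a carbon-oxygen single bond becomes a double bond and a carbon-oxygen double bond becomes a single bond: this step and the other members of its class, steps that start from one molecule, taken from two public data sets and computed anew, share this pattern of bonds. The class takes in which changing bonds share an atom and leaves out all else in a structure; in size the members go up to 10 non-hydrogen atoms.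

What is the starting molecule? The one reactant is a carboxylic acid: its carbon C6 bears the carbonyl oxygen O3 and a hydroxyl group. C6 is bonded to C4, which carries a methyl group and one hydrogen. C4 is also bonded to C1, a carbon with one hydrogen and two hydroxyl groups. The oxygen of one of these groups is O7, and its hydrogen is H7.

Which bonds change, and between which atoms? The O7-H7 bond breaks, and the O3-H7 bond forms at the carbonyl oxygen of the acid. The C1-C4 bond breaks. C1-O7 rises to a double bond, C4-C6 rises to a double bond, and C6-O3 drops to a single bond.

What stands at the end of the step? The products are two molecules: formic acid, with C1 as its carbonyl carbon, and an alkene whose carbon C6 now bears two hydroxyl groups.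

Measured from the minimum at the reactant end of the path, the two barriers share one level, B3LYP-D3(BJ)/def2-SVP in the gas phase, which also gave geometries and harmonic frequencies; in this class one molecule passes through the saddle point. Zero-point energy is what a molecule's vibrations keep at absolute zero; a barrier takes in its change from starting point to saddle point. In electronic energy the barrier is 34.5 kcal/mol, with zero-point energy 30.2 kcal/mol: this step's correction comes to -4.3 kcal/mol. -3.7 kcal/mol is the median correction over 31 of the class's steps, and -4.4 kcal/mol to -2.2 kcal/mol holds four in five of them; the step told here lies inside that range. A margin of 1.5 kcal/mol around the electronic barrier less 3.7 kcal/mol took in at least four in five of these steps: keep it for a further step. 34.5 kcal/mol less 3.7 kcal/mol leaves 30.8 kcal/mol; computed: 30.2 kcal/mol; the gap, 0.6 kcal/mol, lies inside the margin.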